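Notes to self on the ring closure `C[c:7]1[c:8](O)[c:4](N)[nH:3][c:2]1C>>C[C:7]1=[C:8](O)[C:4]2(N)[C:2]1(C)[NH:3]2`. Start from what is drawn. The reactant `C[c:2]1[nH:3][c:4](N)[c:8](O)[c:7]1C` is a five-membered ring holding one nitrogen, N3, which carries a hydrogen. The two ring carbons next to N3 are C4 and C2. C4 bears the amino group, C2 bears a methyl group. On the far side of the ring sit C8, with the hydroxyl group, and C7, with the second methyl group. In the product `C[C:7]1=[C:8](O)[C:4]2(N)[NH:3][C:2]12C` there is one new bond, C4-C2, which forms across the ring. No bond is marked as breaking. C4 and C2 are both joined to N3. The product as drawn holds a three-membered ring and a four-membered ring that share the new bond. As drawn, C8-C4 and C7-C2 drop to single bonds and C8-C7 rises to a double bond.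

What would one expect from the structures alone? The forecaster reasoned that the ring would give up all of its cyclic stabilisation and would get two small fused rings in return. It reasoned that the product should therefore lie a long way above the reactant. The forecaster thought the amino and hydroxyl groups would help the reactant and would do nothing for the closure. On position, the forecaster argued that a transition state before so costly a product should look like that product, so it guessed a late one. On shape, the forecaster pictured the two bridgehead carbons pyramidalising while their distance shortens in a single motion, so it expected a path in one stage. For the height, the forecaster assumed that the barrier would exceed the reaction energy by some margin.

Now the calculation. Conventions, once: energies are given in electronic energy at B3LYP-D3(BJ)/def2-SVP in the gas phase, unless something else is named, and a barrier is counted from the minimum at the reactant end of the path. Also, the bond orders are of Wiberg's kind, in the IAO basis and the charges are IAO charges.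

Walk the path from the reactant end and keep an eye on the distance between the two carbons flanking N3. At the opening point I noted, 23% into the stretch of the path in which the bonds change, the electronic energy at B3LYP-D3(BJ)/def2-SVP in the gas phase stands at 92.6 kcal/mol above the minimum at the reactant end of the path; C4-C2 is 2.05 Å long (bond order 0.35). The next thing to ask is where the top of the path sits, and the transition state lies at 30% of the stretch of the path in which the bonds change. At that top the path has a barrier in electronic energy above the minimum at the reactant end of the path at B3LYP-D3(BJ)/def2-SVP in the gas phase that comes to 92.8 kcal/mol. A single-point check on the same geometry returns a barrier in electronic energy above the minimum at the reactant end of the path at ωB97M-V/def2-TZVP//B3LYP-D3(BJ)/def2-SVP in the gas phase that comes to 91.9 kcal/mol.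

How far along is the new bond on the product side of the top? For the bond itself, C4-C2 is half changed at 44% of the stretch of the path in which the bonds change. Then look again at the same distance and at the energy further toward the bicyclic product: 79% into the stretch of the path in which the bonds change, the electronic energy at B3LYP-D3(BJ)/def2-SVP in the gas phase stands at 83.4 kcal/mol above the minimum at the reactant end of the path; C4-C2 is 1.65 Å long (bond order 0.76).

That leaves the scoring. On the height of the climb, the blind forecast of 60.0 kcal/mol for the barrier in electronic energy above the minimum at the reactant end of the path at B3LYP-D3(BJ)/def2-SVP in the gas phase came out 32.8 kcal/mol too low. The blind forecast that the transition state would be late does not hold: judged by how far the bond changes have come, the transition state is early. As for the number of stages, the forecast that the path would run in one stage holds: the path has a single stage.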